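`CC(=O)N(C)[C:4]1=[CH:6][N:9](C)[C:7](=[O:8])[C:1]1=O`

Five atoms make the ring of the starting material: C1, C4, C6, N9 and C7. C7 carries O8 as a carbonyl oxygen and is bonded to N9 and to C1. C1 is a second carbonyl carbon. N9 bears a methyl group, C6 bears one hydrogen and a double bond to C4, and C4 carries a nitrogen with a methyl group and an acetyl group. Drawn as a reaction, the step is `CC(=O)N(C)[C:4]1=[CH:6][N:9](C)[C:7](=[O:8])[C:1]1=O>>CC(=O)N(C)[C:4](/[CH:6]=[N:9]/C)=[C:1]=O.[C-:7]#[O+:8]`.

As drawn, from left to right, this step is a loss of carbon monoxide from a pyrrole-2,3-dione to an imidoylketene.

Which bonds change? N9-C7 and C7-C1 break, and C7 leaves with O8. In the open chain N9-C6 rises to a double bond, C1-C4 rises to a double bond and C4-C6 drops to a single bond, and in the carbon monoxide C7-O8 rises to a triple bond.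

How high should the climb be? The forecaster reasoned that severing an amide carbon-nitrogen bond and a carbon-carbon bond between two carbonyls in one motion would be demanding. It thought that the groups on C4 and N9 would not lower the barrier dramatically. It expected a cost in the range of a concerted two-bond scission.

And the balance of the step? The forecaster reasoned that an amide bond and a carbon-carbon bond would be lost and that carbon monoxide, a ketene and an imine would be gained. It expected the step to be uphill in electronic energy.

Now the calculation. Unless something else is named, an energy here is an electronic energy at ωB97M-V/def2-TZVP on geometries from B3LYP-D3(BJ)/def2-SVP in the gas phase and a barrier is counted from the reactant at its lowest located minimum. The step has a barrier that comes to 42.8 kcal/mol in electronic energy above the reactant at its lowest located minimum at ωB97M-V/def2-TZVP//B3LYP-D3(BJ)/def2-SVP in the gas phase. The blind forecast of 50.0 kcal/mol for the barrier in electronic energy above the reactant at its lowest located minimum at ωB97M-V/def2-TZVP//B3LYP-D3(BJ)/def2-SVP in the gas phase proved 7.2 kcal/mol too high.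

What happens to that figure with other kinds of energy? Zero-point energy gives a barrier that comes to 38.8 kcal/mol in electronic energy with zero-point energy above the reactant at its lowest located minimum at ωB97M-V/def2-TZVP//B3LYP-D3(BJ)/def2-SVP in the gas phase. Enthalpy brings a barrier that comes to 39.8 kcal/mol in enthalpy above the reactant at its lowest located minimum at ωB97M-V/def2-TZVP//B3LYP-D3(BJ)/def2-SVP in the gas phase. Free energy in the harmonic treatment brings a barrier that comes to 37.2 kcal/mol in free energy (harmonic, 1 atm) above the reactant at its lowest located minimum at ωB97M-V/def2-TZVP//B3LYP-D3(BJ)/def2-SVP in the gas phase.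

The treatment of low modes after Grimme places the entropy of each vibration between that of a harmonic oscillator and that of a free rotor, closer to the rotor the softer the vibration, and keeps zero-point energy and enthalpy harmonic. This treatment gives a barrier that comes to 37.6 kcal/mol in free energy (low modes after Grimme, 1 atm) above the reactant at its lowest located minimum at ωB97M-V/def2-TZVP//B3LYP-D3(BJ)/def2-SVP in the gas phase. With the other standard state, the harmonic treatment gives a barrier that comes to 37.2 kcal/mol in free energy (harmonic, 1 M) above the reactant at its lowest located minimum at ωB97M-V/def2-TZVP//B3LYP-D3(BJ)/def2-SVP in the gas phase. The treatment of low modes then gives a barrier that comes to 37.6 kcal/mol in free energy (low modes after Grimme, 1 M) above the reactant at its lowest located minimum at ωB97M-V/def2-TZVP//B3LYP-D3(BJ)/def2-SVP in the gas phase.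

What do other levels make of the same geometries? One set of structures, the saddle point and the minima on both sides as optimised at B3LYP-D3(BJ)/def2-SVP, gives a barrier in electronic energy above the reactant at its lowest located minimum in the gas phase of 46.1 kcal/mol at B3LYP-D3(BJ)/def2-SVP, 43.6 kcal/mol at M06-2X/def2-TZVP, 45.7 kcal/mol at ωB97X-D/def2-TZVP and 42.8 kcal/mol at ωB97M-V/def2-TZVP. With B3LYP-D3(BJ)/def2-SVP as the reference, M06-2X/def2-TZVP//B3LYP-D3(BJ)/def2-SVP gives a barrier, counted from the reactant at its lowest located minimum, that is 2.5 kcal/mol lower, in electronic energy in the gas phase. With B3LYP-D3(BJ)/def2-SVP as the reference, ωB97X-D/def2-TZVP//B3LYP-D3(BJ)/def2-SVP moves the barrier, counted from the reactant at its lowest located minimum, by no more than 0.4 kcal/mol, in electronic energy in the gas phase: the two values count as about the same.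

What does a surrounding continuum do? Going from the gas phase to a conductor-like polarizable continuum model of toluene at B3LYP-D3(BJ)/def2-SVP, in electronic energy, raises the barrier, counted from the reactant at its lowest located minimum, by 1.6 kcal/mol. Likewise, going from the gas phase to the SMD (solvation model based on density) continuum model of toluene at B3LYP-D3(BJ)/def2-SVP, in electronic energy, raises the barrier, counted from the reactant at its lowest located minimum, by 3.1 kcal/mol. For acetonitrile, going from the gas phase to a conductor-like polarizable continuum model of acetonitrile at B3LYP-D3(BJ)/def2-SVP, in electronic energy, raises the barrier, counted from the reactant at its lowest located minimum, by 2.8 kcal/mol. In the same way, going from the gas phase to the SMD (solvation model based on density) continuum model of acetonitrile at B3LYP-D3(BJ)/def2-SVP, in electronic energy, raises the barrier, counted from the reactant at its lowest located minimum, by 4.4 kcal/mol.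

Where does the step lead? The path ends with a reaction energy that comes to 27.8 kcal/mol in electronic energy between the minima at the two ends of the path at ωB97M-V/def2-TZVP//B3LYP-D3(BJ)/def2-SVP in the gas phase. The geometry's own level gives a reaction energy that comes to 36.4 kcal/mol in electronic energy between the minima at the two ends of the path at B3LYP-D3(BJ)/def2-SVP in the gas phase. The separated products give a reaction energy that comes to 30.7 kcal/mol in electronic energy between the separate, relaxed molecules of the two sides at ωB97M-V/def2-TZVP//B3LYP-D3(BJ)/def2-SVP in the gas phase. The blind forecast of 15.0 kcal/mol for the reaction energy in electronic energy between the separate, relaxed molecules of the two sides at ωB97M-V/def2-TZVP//B3LYP-D3(BJ)/def2-SVP in the gas phase proved 15.7 kcal/mol too low.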